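`Cl[C:5]#[N+:9][O-:1].C[C:2](C)=[S:3]`

The ring of atoms in which the bonds change has five members, O1, N9, C5, S3 and C2, and they come from two molecules: `Cl[C:5]#[N+:9][O-:1].C[C:2](C)=[S:3]>>C[C:2]1(C)[O:1][N:9]=[C:5](Cl)[S:3]1`. One molecule is a nitrile oxide: O1 carries the formal negative charge and N9 the formal positive charge, while C5 is triple-bonded to N9 and bears a chlorine atom. The other is a thioketone: S3 is double-bonded to C2, and C2 bears two methyl groups. The two ends of the nitrile oxide add across the thiocarbonyl group. C5-S3 forms between the nitrile oxide carbon and the sulfur atom, and O1-C2 forms between the oxygen atom and the thiocarbonyl carbon. S3-C2 drops to a single bond, and C5-N9 drops to a double bond. The new ring of five atoms carries no formal charges; C2 now bears both O1 and S3, and C5 now bears S3.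

A card (a summary in numbers, counted over reactions of one class) of this reaction's class rests on 34 reactions that we have computed ourselves; each is, as drawn, a 1,3-dipolar cycloaddition of a nitrile oxide to a thiocarbonyl group; without exception they pair a nitrile oxide with thioformaldehyde, a thioaldehyde whose thioformyl group stands on a saturated carbon or an aromatic ring, or a thioketone; they have 5 to 10 non-hydrogen atoms in all. At ωB97M-V/def2-TZVP//B3LYP-D3(BJ)/def2-SVP in the gas phase, all energies are electronic; a barrier counts from the separated molecules. The card's barriers have a median of 2.5 kcal/mol; eight of ten lie between 0.9 kcal/mol and 5.2 kcal/mol. The card's test on itself: each member is left out in turn and given the median of the others; the mean absolute error is 1.2 kcal/mol, and 79% of the estimates lie within two kcal/mol. This reaction's own estimate, made without it, is 2.6 kcal/mol. 2.0 kcal/mol is the barrier from this reaction's own calculation. Of the card's barriers eight in ten fill a range, and this one lies inside it. By 0.6 kcal/mol the estimate is too high: a miss smaller than the card's mean error, 1.2 kcal/mol. At the saddle point, in eight of ten of the card's reactions C5-S3 measures between 2.45 Å and 2.55 Å; the card's estimate is 2.49 Å, the calculated length 2.55 Å; in eight of ten of the card's reactions O1-C2 measures between 2.28 Å and 2.46 Å; the card's estimate is 2.36 Å, the calculated length 2.44 Å.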